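The first thought on seeing `COc1cccc([C:5]2=[C:8](C)[CH2:3][S@@:2](=O)[O:9][CH2:6]2)c1>>COc1cccc([C:5]([C:8](C)=[CH2:3])=[CH2:6])c1.O=[S:2]=[O:9]` goes to its six-membered ring. That ring is made up of C5, C8, C3, S2, O9 and C6. The step drawn here, read from left to right, is a retro-hetero-Diels-Alder loss of sulfur dioxide from a sultine to a diene. In the ring, C5 and C8 share the double bond, C5 bears the methoxyphenyl group and C8 bears the methyl group, while C3 and C6 are methylene carbons tied to sulfur and to oxygen. S2 carries a second oxygen outside the ring. The two sides of the arrow fix what has to change. C3-S2 and C6-O9 break, and the products are the diene `[CH2:3]=[C:8](C)[C:5](=[CH2:6])c1cccc(OC)c1` and sulfur dioxide `O=[S:2]=[O:9]`. C3-C8 rises to a double bond, C5-C6 rises to a double bond, and C8-C5 drops to a single bond. O9-S2 rises to a double bond, which leaves sulfur with two doubly bonded oxygens. The diene is drawn open, with a methylene end at C3 and another at C6.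

The forecaster reasoned that the methyl group and the aryl group on the inner carbons of the emerging diene would stabilise its conjugation. It reasoned that these substituents should lower the barrier somewhat. The methoxy-substituted ring was thought to conjugate with the emerging diene as well. The forecaster argued that sulfur dioxide should be a good leaving fragment because it would gain a strong second sulfur-oxygen double bond. The forecaster judged the barrier from these points. The forecaster reasoned that C3-S2 would be the longer and weaker of the two bonds at the outset, and that the forming carbon-carbon pi bond toward the methyl-bearing carbon would stabilise its cleavage. The forecaster expected C3-S2 to be stretched further than C6-O9 at the transition state. The forecaster concluded that the transition state should be central, with both bonds stretched and the pi system partly reorganised.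

The calculation takes up these questions in turn. The level is ωB97M-V/def2-TZVP//B3LYP-D3(BJ)/def2-SVP in the gas phase and the energies are given in electronic energy, unless something else is named; a barrier is counted from the minimum at the reactant end of the path. The balance of the whole step comes to a 2.8 kcal/mol reaction energy in electronic energy between the minima at the two ends of the path at ωB97M-V/def2-TZVP//B3LYP-D3(BJ)/def2-SVP in the gas phase. The climb itself amounts to a 19.6 kcal/mol barrier in electronic energy above the minimum at the reactant end of the path at ωB97M-V/def2-TZVP//B3LYP-D3(BJ)/def2-SVP in the gas phase. The blind forecast of 27.0 kcal/mol for the barrier in electronic energy above the minimum at the reactant end of the path at ωB97M-V/def2-TZVP//B3LYP-D3(BJ)/def2-SVP in the gas phase was 7.4 kcal/mol too high. The optimised saddle point carries a single imaginary frequency of 343i cm-1. The path runs in one stage. The reacting atoms form a ring of six atoms there, in the endo form.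

The sulfur end of the ring comes next, with C3-S2 measuring 1.88 Å at the reactant end of the path and C3-S2 measuring 2.20 Å at the transition state. The forecast of 2.45 Å for C3-S2 was 0.25 Å too long. At the oxygen end the optimised structures have C6-O9 measuring 1.45 Å at the reactant end of the path and C6-O9 measuring 2.01 Å at the transition state. The forecast of 2.05 Å for C6-O9 was 0.04 Å too long, which counts as a hit. The forecast that C3-S2 would be stretched further than C6-O9 does not hold: C6-O9 has lengthened more.

The next question is how far the bonding itself has moved. By bond order is meant the Wiberg bond order in the IAO basis, by charge the IAO charge, at B3LYP-D3(BJ)/def2-SVP. Across the two breaking bonds the calculation has C3-S2 with a bond order of 0.47 at the transition state and C6-O9 with a bond order of 0.38. The carbon frame of the emerging diene shows C3-C8 with a bond order of 1.32, C5-C6 with a bond order of 1.42 and C8-C5 with a bond order of 1.38. The departing fragment holds O9-S2 with a bond order of 1.11. Among the atoms of the breaking bonds, O9 shows a charge of -0.57 e on O9 at the reactant end of the path and a charge of -0.70 e on O9 at the transition state. Its partner C6 has a charge of -0.06 e on C6 at the reactant end of the path and a charge of -0.12 e on C6 at the transition state. On the other side of the ring, S2 shows a charge of 1.25 e on S2 at the reactant end of the path and a charge of 1.27 e on S2 at the transition state. Its partner C3 has a charge of -0.40 e on C3 at the reactant end of the path and a charge of -0.35 e on C3 at the transition state. Of the stretching of the two breaking bonds in the imaginary mode, C3-S2 makes up 24%, and of the stretching of the two breaking bonds in the imaginary mode, C6-O9 makes up 76%. Counted along the bond orders, C3-S2 stands at 47% of its change in bond order at the transition state, and C6-O9 stands at 59% of its change in bond order. On average the two breaking bonds stand at 53% of their change in bond order, with a synchronicity of 0.88 at the transition state. The blind forecast that the transition state would be central holds: this is a central transition state.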